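How does an ethyl group change its anchor from nitrogen to oxygen while that same nitrogen adds to a carbonyl carbon, all within one elementary step? The case is `C[C:5](N)=[O:4].C[CH2:2][NH:7]O>>C[C@:5](N)([O:4][CH2:2]C)[NH:7]O`, in which the amide `CC(N)=O` and the hydroxylamine `CCNO` give the single product `CCO[C@](C)(N)NO`.

The drawn structures fix what has to change. N7 carries a hydroxyl group, a hydrogen and the ethyl group whose methylene carbon is C2. C5 is the carbonyl carbon, bearing a methyl group, an amino group and the doubly bonded O4. In the product N7 is bonded to C5, so N7-C5 forms. The ethyl group stands on oxygen there, so C2-O4 forms and C2-N7 breaks. C5-O4 drops to a single bond. The four reacting atoms N7, C5, O4 and C2 make up a ring of four atoms at the transition state. C5 has four different substituents in the product.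

Three questions remain open for the saddle point. How close has N7 come to C5? Where does C2 stand between the nitrogen it leaves and the oxygen that receives it? And how much of the carbonyl double bond is left?

On the distances, the calculation gives lengths of 1.52 Å for N7-C5 and 2.17 Å for C2-O4 and 2.20 Å for C2-N7 at the transition state. Lengths alone do not say how far each bond has changed, and for that a convention is needed: bond orders are Wiberg bond orders in the IAO basis and charges are IAO charges, at B3LYP-D3(BJ)/def2-SVP on the data set's geometries. For the bond between nitrogen and the carbonyl carbon, N7-C5 stands at 87% of its change in bond order at the transition state. For the two bonds of the ethyl carbon, C2-N7 stands at 62% of its change in bond order, and C2-O4 stands at 40% of its change in bond order. Among the two new bonds, at the transition state, N7-C5 is further along than C2-O4. For the carbonyl bond the calculation gives a bond order of 1.16 for C5-O4 at the transition state. What charge does the migrating carbon carry, and what the oxygen that receives it? The calculation finds C2 with a charge of -0.09 e and O4 with a charge of -0.62 e. As to which side the saddle point looks like, this is a late transition state.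

What remains is the cost. Throughout what follows, energies are given in electronic energy at B3LYP-D3/TZVP in the gas phase, unless something else is named, and a barrier is counted from the separate reactants, each as the data set optimised it on its own. The energies are the RGD1 data set's own, at B3LYP-D3/TZVP; the set assigned the saddle point to this reaction with a trained classifier and reports no path followed from it at a DFT level; bond orders and charges are ours, at B3LYP-D3(BJ)/def2-SVP on the data set's geometries. The calculation gives a 68.2 kcal/mol barrier in electronic energy at B3LYP-D3/TZVP in the gas phase (above the separate reactants, each as the data set optimised it on its own). The comparison of the two sides comes out as a reaction energy of 10.9 kcal/mol in electronic energy at B3LYP-D3/TZVP in the gas phase (between the molecules of the two sides, each as the data set optimised it on its own). For the back reaction the calculation gives a 57.2 kcal/mol reverse barrier in electronic energy at B3LYP-D3/TZVP in the gas phase (above the product as the data set optimised it on its own).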